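Apart from each other, the boron and the nitrogen of one partner carry only hydrogens, while the carbonyl carbon of the other carries a methyl group and a methylene group that leads through an ether oxygen to an isopropyl group, in the reaction as drawn: `[BH3-:7][NH3+:4].CC(C)OC[C:8](C)=[O:9]>>[BH2:7][NH2:4].CC(C)OC[C@@H:8](C)[OH:9]`. In `[BH3-:7][NH3+:4]` B7 and N4 are joined to each other, and each bears three hydrogens: H7 is one of those on B7, and H4 is one of those on N4. The drawing gives B7 a formal negative charge and N4 a formal positive charge. In `CC(C)OC[C:8](C)=[O:9]` C8 is double-bonded to O9 and has three neighbours in all: the methyl carbon, the methylene carbon and O9. The ether oxygen stands one carbon away from C8 and carries no label. Neither reactant contains a ring.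

Reading the two sides against each other shows what has to happen. The alcohol `CC(C)OC[C@@H:8](C)[OH:9]` has the former H7 on C8 and the former H4 on O9, so C8 now bears four different groups: a hydrogen, a hydroxyl group, the methyl group and the ether-bearing methylene group. It is drawn with a defined configuration. The methyl group and the methylene group stay on C8, and the isopropyl ether end passes through unchanged. The other product, `[BH2:7][NH2:4]`, keeps B7 and N4 joined, each with two hydrogens, and neither atom carries a formal charge. One partner gives up one hydrogen from each of its two central atoms, and the other takes up both, one at each end of its carbon-oxygen double bond. The hydrogen from boron ends on carbon, and the hydrogen from nitrogen ends on oxygen. All of these changes belong to one step here, and the question is how high its barrier stands.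

Energies are electronic, at B3LYP-D3(BJ)/def2-SVP; the barrier is counted from the complex of the two partners; each number in a solvent rests on single points at the gas-phase geometries and is set against the gas phase; 0.5 kcal/mol or less counts as about the same. For this transfer of two hydrogens, the calculation gives a barrier of 14.7 kcal/mol in the gas phase. Acetonitrile raises the barrier by 2.1 kcal/mol in the conductor-like model and raises it by 3.7 kcal/mol in SMD. Toluene raises the barrier by 1.2 kcal/mol in the conductor-like model and raises it by 1.9 kcal/mol in SMD. Acetonitrile leaves the barrier 0.9 kcal/mol above where toluene leaves it, both in the conductor-like model. By charge is meant the IAO charge. The named atoms are B7 and N4 of the boron-nitrogen reactant, H7 on B7, H4 on N4, and the carbonyl atoms C8 and O9; at them H4-N4 and B7-H7 break, H4-O9 and H7-C8 form, and C8-O9 drops to a single bond. The named atoms bear about as much charge, whatever its sign, at the transition state as at the reactant end of the path. Take 100 steps computed alike whose named atoms bear about as much charge, signs aside, at the transition state: acetonitrile in the conductor-like model lowers the barrier in 47 of them, leaves it about the same in 35 and raises it in 18; this step is among the 18 with the higher barrier; in SMD acetonitrile raises this step's barrier.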